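Look at the drawing first, and read it from left to right: `N#Cc1cccc([C:2](=[O:9])[N-:1][N+:5]#[C:7]c2ccccc2)c1>>N#Cc1cccc(-[c:2]2[o:9][c:7](-c3ccccc3)[n:5][n:1]2)c1`. What sits on the reacting atoms? C2 carries a benzene ring with a cyano group on it, and C2 is doubly bonded to O9. Beside C2 stands N1, with a formal negative charge, and N1 is bonded to N5, with a formal positive charge. N5 is triply bonded to C7, and C7 carries a plain phenyl ring. Now turn to the right-hand side. There you find a ring of five atoms and no formal charges. The two outer rings still stand on C2 and C7. Which bond is new? C7-O9 forms. C2-O9 drops to a single bond, N5-C7 drops to a double bond, and N1-C2 rises to a double bond.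

As drawn, from left to right, this step is a ring closure of an N-acyl nitrile imine to a 1,3,4-oxadiazole.

Two questions are open for you. How high is the barrier to this closure, and how far does that number differ from one level to another? The saddle point and the minima on both sides were optimised at B3LYP-D3(BJ)/def2-SVP, and every other level you meet here is a single point on those geometries. The level is B3LYP-D3(BJ)/def2-SVP in the gas phase and the energies are given in electronic energy, unless something else is named; a barrier is counted from the reactant at its lowest located minimum.

Start with the geometry's own level. What does the closure cost? The calculation arrives at a 6.9 kcal/mol barrier in electronic energy above the reactant at its lowest located minimum at B3LYP-D3(BJ)/def2-SVP in the gas phase. And the whole step, from left to right? For that you have a reaction energy of -30.8 kcal/mol in electronic energy between the separate, relaxed molecules of the two sides at B3LYP-D3(BJ)/def2-SVP in the gas phase.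

Now keep the structures and change the level. Take B3LYP/def2-SVP first, with the same basis set as the geometry's own level. The closure now comes with an 8.1 kcal/mol barrier in electronic energy above the reactant at its lowest located minimum at B3LYP/def2-SVP//B3LYP-D3(BJ)/def2-SVP in the gas phase. The step as a whole comes to a reaction energy of -29.8 kcal/mol in electronic energy between the separate, relaxed molecules of the two sides at B3LYP/def2-SVP//B3LYP-D3(BJ)/def2-SVP in the gas phase. Set against B3LYP-D3(BJ)/def2-SVP, B3LYP/def2-SVP//B3LYP-D3(BJ)/def2-SVP raises the barrier, counted from the reactant at its lowest located minimum, by 1.2 kcal/mol, both in electronic energy in the gas phase.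

What about the basis set? Keep the functional of the geometry's own level and change the basis set, and you arrive at B3LYP-D3(BJ)/6-31G(d). The closure there comes with a 4.9 kcal/mol barrier in electronic energy above the reactant at its lowest located minimum at B3LYP-D3(BJ)/6-31G(d)//B3LYP-D3(BJ)/def2-SVP in the gas phase. For the whole step you read a reaction energy of -34.1 kcal/mol in electronic energy between the separate, relaxed molecules of the two sides at B3LYP-D3(BJ)/6-31G(d)//B3LYP-D3(BJ)/def2-SVP in the gas phase. Set against B3LYP-D3(BJ)/def2-SVP, B3LYP-D3(BJ)/6-31G(d)//B3LYP-D3(BJ)/def2-SVP lowers the barrier, counted from the reactant at its lowest located minimum, by 2.0 kcal/mol, both in electronic energy in the gas phase.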